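`C[CH:11](C)[NH:7][NH:4][C:2](N)=[CH2:6]`

Which bonds change in the opening step, and what does that leave behind? In step 1 C6-H11 forms and H11-C11 and N4-N7 break. The molecule is cut at the bond between two of its nitrogen atoms, so what was one molecule is left as two.

What does the starting molecule look like? It is `C=C(N)NNC(C)C`, with labels `C[CH:11]([NH:7][NH:4][C:2](N)=[CH2:6])[CH3:10]`. C11 is the middle carbon of an isopropyl group. It bears H11, two methyl groups, one of them C10 with H10 on it, and N7. N7 is bonded to N4, and each of these two nitrogen atoms bears one hydrogen. N4 is bonded to C2, which bears an amino group and a double bond to the methylene carbon C6.

Which atoms make up the reacting ring? H11 is bonded to C11 in the reactant and to C6 in the product. The reacting atoms C6, C2, N4, N7, C11 and H11 form a ring of six atoms at the saddle point.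

What do the two products look like? They are `CC(C)=N`, with labels `C[C:11](=[NH:7])[CH3:10]`, and `[H]/N=C(/C)N`, with labels `[H]/[N:4]=[C:2](\N)[CH3:6]`. In the molecule that contains C11, C11-N7 rises to a double bond; C11 keeps its two methyl groups and N7 its hydrogen. In the molecule that contains C2, C2-N4 rises to a double bond and C6-C2 drops to a single bond. There C6, with the former H11 on it, is a methyl group, and the amino group stays on C2. Neither drawn molecule contains a ring.

How far have the bonds come at the saddle point? The optimised geometry has lengths of 1.64 Å for C6-H11 and 1.22 Å for H11-C11 and 2.02 Å for N4-N7 at the saddle point of step 1. A word on the scale: the charges are IAO charges and the bond orders are of Wiberg's kind, in the IAO basis, at B3LYP-D3(BJ)/def2-SVP on the data set's geometries. On that scale the calculation finds C6-H11 with a bond order of 0.27 at the saddle point of step 1, H11-C11 with a bond order of 0.63 and N4-N7 with a bond order of 0.49. The three bonds drawn single on one side and double on the other come out as C11-N7 with a bond order of 1.27, C2-N4 with a bond order of 1.41 and C6-C2 with a bond order of 1.37.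

How high is the barrier?

A barrier counts from the side before its step, each molecule optimised on its own; all energies are electronic energies, without zero-point or thermal corrections, at B3LYP-D3/TZVP in the gas phase. Bond orders and charges are ours, at B3LYP-D3(BJ)/def2-SVP on the RGD1 data set's geometries; the energies, at B3LYP-D3/TZVP, are the set's own; it tied each saddle point to its reaction by a trained classifier and reports no path followed from any of them at a DFT level.

For this hydrogen transfer with its cleavage the data set has a barrier of 36.6 kcal/mol for step 1. Beside it stands a reaction energy of -21.5 kcal/mol for step 1.

With the two products reached, what lies on either side of them? From the products of step 1 the way back is lower than the way on: 58.1 kcal/mol back over step 1's saddle point, 63.4 kcal/mol on over step 2's.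

What is a label worth in the next step?

An atom keeps its label through the whole chain. Among like atoms of a molecule, which one carries a label on is our convention, no finding.

Which bonds change in the second step? In step 2 C2-H10 and N4-N7 form and C10-H10 breaks. The two molecules are now the reactants. H10 is one hydrogen of the methyl group C10, and C10 is bonded to C11, which has a double bond to N7. In the partner molecule C2 bears the amino group, the methyl group C6 and a double bond to N4. The reacting atoms C2, N4, N7, C11, C10 and H10 form a ring of six atoms at the saddle point.

What molecule does that give? It is `C=C(C)NNC(C)N`, with labels `C[C:11]([NH:7][NH:4][CH:2](N)[CH3:6])=[CH2:10]`. Two molecules have become one, joined between N7 and N4, each of which bears one hydrogen. C10-C11 rises to a double bond, C11-N7 drops to a single bond and C2-N4 drops to a single bond. In the product C10 is a methylene carbon, and C11 bears it, one methyl group and N7. C2 has four single bonds: to the former H10, to N4, to the amino group and to the methyl group C6. The drawn product contains no ring.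

How do the changing bonds stand at this saddle point? Its geometry shows lengths of 1.23 Å for C2-H10 and 2.02 Å for N4-N7 and 1.58 Å for C10-H10 at the saddle point of step 2. The bond orders are C2-H10 with a bond order of 0.60, N4-N7 with a bond order of 0.48 and C10-H10 with a bond order of 0.30. Around the ring come C10-C11 with a bond order of 1.41, C11-N7 with a bond order of 1.47 and C2-N4 with a bond order of 1.29.

How high is this barrier? The second step is given a barrier of 63.4 kcal/mol for step 2. With it comes a reaction energy of 24.0 kcal/mol for step 2. For the reverse reaction there is a reverse barrier of 39.3 kcal/mol for step 2.

What has changed between the first structure and the last?

From the first structure to the last, by the labels: C6-H11 and C2-H10 are there at the end and were not at the start; H11-C11 and C10-H10 were there at the start and are not at the end; N4-N7 breaks and forms again on the way.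

What are the two steps worth when laid end to end?

Each step is an entry of its own in the data set; we have joined them: one entry's product side is the next entry's reactant side, and its energies in the two entries agree within 0.05 kcal/mol. Whether a molecule would take this road, the numbers do not say.

How is the height of a saddle point made up? The products of step 1 lie 21.5 kcal/mol below the starting molecule; step 2's barrier is 63.4 kcal/mol; so its saddle point lies 41.9 kcal/mol above the starting molecule.

Where is the top of the profile? The highest point of this chain is the saddle point of step 2, 41.9 kcal/mol above the starting molecule.

Where does the last side stand? This chain ends 2.5 kcal/mol above the starting molecule.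

And which of the two barriers stands out? Step 2 has the largest barrier, 63.4 kcal/mol, which is also the largest rise to any later saddle point: judged by electronic energy, it is the slowest step of this chain.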